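At the reactant end of the path I have two molecules on the page. One is `O=CC[C:5](CC=O)=[O+:4][O-:6]`: C5 carries two identical arms, each a methylene group ending in an aldehyde, and it is double-bonded to O4, which has the formal plus charge and is bonded in turn to O6, which has the formal minus charge. The other is the simple alcohol `CC[OH:8]`, with H8 on O8. The step as drawn is `O=CC[C:5](CC=O)=[O+:4][O-:6].CC[OH:8]>>CC[O:8][C:5](CC=O)(CC=O)[O:4][OH:6]`.

The step drawn here, read from left to right, is an addition of the O-H bond of a single water or alcohol molecule across a carbonyl oxide, computed in the gas phase.

Reading this like any other scheme, I look for what has to change. C5-O8 forms, and that ties the alcohol oxygen to C5. O8-H8 breaks. O6-H8 forms, so H8 moves from the alcohol oxygen to O6. C5-O4 drops to a single bond. The two aldehyde groups are drawn alike on both sides.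

Now the figures. For what comes next, energies are given in electronic energy at B3LYP-D3(BJ)/def2-SVP in the gas phase and a barrier is counted from the complex of the two partners, unless something else is named. Likewise, by bond order is meant the Wiberg bond order in the IAO basis.

Three atoms carry the story, O8, C5 and H8, and the calculation places them like this: 1% of the way along the stretch of the path in which the bonds change, the electronic energy at B3LYP-D3(BJ)/def2-SVP in the gas phase lies 5.7 kcal/mol above the complex of the two partners; C5-O8 measures 2.33 Å (bond order 0.11), O6-H8 measures 1.74 Å (0.13), O8-H8 measures 1.00 Å (0.74).

How high is the climb? The calculation finds a barrier of 8.5 kcal/mol at B3LYP-D3(BJ)/def2-SVP in the gas phase, in electronic energy, above the complex of the two partners. Beside it stands a barrier of 6.7 kcal/mol at ωB97M-V/def2-TZVP//B3LYP-D3(BJ)/def2-SVP in the gas phase, in electronic energy, above the complex of the two partners.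

Where on the stretch does the top of that climb lie? The transition state lies at 34% of the stretch of the path in which the bonds change.

And how far have the forming and breaking bonds come there? The three forming and breaking bonds have made 28% of their change in bond order at the transition state, on average: by that measure (under 40% early, over 60% late) it is early; where it lies on the way, in per cent of the stretch, is another measure.

How do O6-H8 and O8-H8, the two bonds that pass H8 along, stand at the transition state? O6-H8 and O8-H8 are about equally far along at the transition state.

Do these two bonds change one after the other or together? Along the path O6-H8 and O8-H8 change together.

What is the timing of each of the three bonds? C5-O8 has made half of its change by 43% of the stretch of the path in which the bonds change; O6-H8 has made half of its change by 42% of that stretch; O8-H8 has made half of its change by 43% of that stretch.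

Along the path the bonds change in one stage.

The atoms to look at next are again O8, C5 and H8: 97% of the way along the stretch of the path in which the bonds change, the electronic energy at B3LYP-D3(BJ)/def2-SVP in the gas phase lies 22.9 kcal/mol below the complex of the two partners; C5-O8 measures 1.44 Å (bond order 0.93), O6-H8 measures 0.98 Å (0.80), O8-H8 measures 1.85 Å (0.07).

From the point at 97% of that stretch the energy has 4.7 kcal/mol yet to fall to the minimum at the product end of the path. The calculation gives the step a reaction energy of -27.6 kcal/mol at B3LYP-D3(BJ)/def2-SVP in the gas phase, in electronic energy, between the minima at the two ends of the path.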